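The step is drawn as `O=CC1CC[C:9](=[O+:5][O-:8])CC1>>O=CC1CC[C:9]2(CC1)[O:5][O:8]2`. On the left, C9 carries two ring methylene groups and a double bond to O5. O5 bears a formal positive charge and is joined to O8, which bears a formal negative charge. C9 has no hydrogen. The carbocycle is six-membered, and its formyl group stands on the ring carbon opposite C9. On the right, C9-O8 forms and C9-O5 drops to a single bond, while the two oxygens stay joined. A three-membered ring of one carbon and two oxygens results, spiro to the carbocycle, and the formal charges are gone. The step drawn here, read from left to right, is a closure of a carbonyl oxide to a dioxirane.

How high is the saddle point between these two structures? And is that height a single number, or does it depend on the kind of energy and on the level of theory? As a convention, unless the sentence names something else, read every energy as electronic energy at ωB97M-V/def2-TZVP on geometries from B3LYP-D3(BJ)/def2-SVP in the gas phase and every barrier as measured from the reactant at its lowest located minimum. For this closure, the calculation gives a 19.2 kcal/mol barrier in electronic energy above the reactant at its lowest located minimum at ωB97M-V/def2-TZVP//B3LYP-D3(BJ)/def2-SVP in the gas phase.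

What becomes of that figure as the kind of energy changes? The first correction leaves the closure with an 18.5 kcal/mol barrier in electronic energy with zero-point energy above the reactant at its lowest located minimum at ωB97M-V/def2-TZVP//B3LYP-D3(BJ)/def2-SVP in the gas phase. The enthalpy of activation is the enthalpy difference between the saddle point and the reactant, which adds the zero-point and thermal contributions to the electronic energy difference. For the ring closure, the computed value is an 18.2 kcal/mol barrier in enthalpy above the reactant at its lowest located minimum at ωB97M-V/def2-TZVP//B3LYP-D3(BJ)/def2-SVP in the gas phase. The step to free energy brings an 18.9 kcal/mol barrier in free energy (harmonic, 1 atm) above the reactant at its lowest located minimum at ωB97M-V/def2-TZVP//B3LYP-D3(BJ)/def2-SVP in the gas phase. The treatment of the low modes gives an 18.8 kcal/mol barrier in free energy (low modes after Grimme, 1 atm) above the reactant at its lowest located minimum at ωB97M-V/def2-TZVP//B3LYP-D3(BJ)/def2-SVP in the gas phase. A change of standard state leaves the harmonic treatment with an 18.9 kcal/mol barrier in free energy (harmonic, 1 M) above the reactant at its lowest located minimum at ωB97M-V/def2-TZVP//B3LYP-D3(BJ)/def2-SVP in the gas phase. The same change applied to the low-mode treatment gives an 18.8 kcal/mol barrier in free energy (low modes after Grimme, 1 M) above the reactant at its lowest located minimum at ωB97M-V/def2-TZVP//B3LYP-D3(BJ)/def2-SVP in the gas phase.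

And what do other levels give on the same geometries? Level after level on the same structures (the saddle point and the minima on both sides, from B3LYP-D3(BJ)/def2-SVP), the barrier in electronic energy above the reactant at its lowest located minimum in the gas phase reads 22.5 kcal/mol at B3LYP-D3(BJ)/def2-SVP, 21.1 kcal/mol at B3LYP-D3(BJ)/def2-TZVP, 22.3 kcal/mol at ωB97X-D/6-311+G(d,p), 21.8 kcal/mol at ωB97X-D/def2-TZVP and 19.2 kcal/mol at ωB97M-V/def2-TZVP. Taking the shifts one at a time, with B3LYP-D3(BJ)/def2-SVP as the reference, B3LYP-D3(BJ)/def2-TZVP//B3LYP-D3(BJ)/def2-SVP gives a barrier, counted from the reactant at its lowest located minimum, that is 1.4 kcal/mol lower, in electronic energy in the gas phase. Next, with B3LYP-D3(BJ)/def2-SVP as the reference, ωB97X-D/6-311+G(d,p)//B3LYP-D3(BJ)/def2-SVP moves the barrier, counted from the reactant at its lowest located minimum, by no more than 0.2 kcal/mol, in electronic energy in the gas phase: the two values count as about the same. Lastly, with B3LYP-D3(BJ)/def2-SVP as the reference, ωB97X-D/def2-TZVP//B3LYP-D3(BJ)/def2-SVP moves the barrier, counted from the reactant at its lowest located minimum, by no more than 0.7 kcal/mol, in electronic energy in the gas phase: the two values count as about the same.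

The closure ends with a -25.9 kcal/mol reaction energy in electronic energy between the minima at the two ends of the path at ωB97M-V/def2-TZVP//B3LYP-D3(BJ)/def2-SVP in the gas phase. The path shows a -21.2 kcal/mol reaction energy in electronic energy between the minima at the two ends of the path at B3LYP-D3(BJ)/def2-SVP in the gas phase.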